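Which bonds have to be made and broken in `N#Cc1cccc([C:8](=[O:7])[N-:1][N+:6]#[C:4]c2ccccc2)c1>>N#Cc1cccc(-[c:8]2[o:7][c:4](-c3ccccc3)[n:6][n:1]2)c1`, and does C4-O7 stand among them? The step drawn here, read from left to right, is a ring closure of an N-acyl nitrile imine to a 1,3,4-oxadiazole.

Yes: C4-O7 forms, and it is the one new bond you have to draw. As drawn, no bond breaks. What, then, is the molecule on the left? You are looking at an open chain that joins two aryl groups and is neutral overall, with two formal charges on it: a minus on N1 and a plus on N6. C8 carries O7 as a carbonyl oxygen, and it is also bonded to N1 and to a phenyl ring with a cyano group in the meta position. N1 is bonded to N6, and N6 is triply bonded to C4. C4 has one further partner, a plain phenyl ring.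

And the molecule on the right? There you see a five-membered ring of one oxygen, two adjacent nitrogens and two carbons, with no formal charge on any atom. O7 bridges C8 and C4, and each of these two carbons carries its aryl group. How do the drawn bonds around the ring differ from those of the chain? Take one Kekulé form of the ring. C8-O7 drops to a single bond. N1-C8 rises to a double bond. C4-N6, triple on the left, is a double bond in that form.

A reaction energy is the difference between the reactant and the product, each at its lowest located minimum; all energies are electronic energies in the gas phase; the geometries come from B3LYP-D3(BJ)/def2-SVP and stay the same at both levels. For this step the calculation gives a reaction energy of -30.8 kcal/mol at B3LYP-D3(BJ)/def2-SVP and of -39.1 kcal/mol at ωB97M-V/def2-TZVP; the shift is -8.3 kcal/mol. Among the 134 steps counted for this class, the median shift is -8.9 kcal/mol, with eight of ten between -9.7 kcal/mol and -8.1 kcal/mol; this step is among those counted and lies inside that span. For a further step of this class, take 8.9 kcal/mol off its reaction energy at B3LYP-D3(BJ)/def2-SVP to estimate the one at ωB97M-V/def2-TZVP, give or take 0.8 kcal/mol, as far as that span reaches from the median; the margin tells how well the one level can stand in for the other in this class, not how accurate either is. Applied to this step, the rule turns -30.8 kcal/mol into -39.7 kcal/mol (less 8.9 kcal/mol); the value computed at ωB97M-V/def2-TZVP is -39.1 kcal/mol, a gap of 0.6 kcal/mol, inside the margin.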